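`N#C[C:8]1=[C:1](C#N)[C@H:2]2[CH2:6][CH2:11][C@@H:10]1[CH:4]=[C:5]2c1ccccc1>>N#C[c:8]1[c:1](C#N)[cH:2][c:5](-c2ccccc2)[cH:4][cH:10]1.[CH2:6]=[CH2:11]`

`N#C[C:8]1=[C:1](C#N)[C@H:2]2[CH2:6][CH2:11][C@@H:10]1[CH:4]=[C:5]2C(F)(F)F>>N#C[c:8]1[c:1](C#N)[cH:2][c:5](C(F)(F)F)[cH:4][cH:10]1.[CH2:6]=[CH2:11]`

The pair shown is made of two reactions of a single class: from left to right as drawn, a retro-Diels-Alder loss of an alkene from a bicyclooctadiene to an arene each time.

The single change between the two structures is the group on C5: a phenyl group in the phenyl member, a trifluoromethyl group in the trifluoromethyl member. The left-hand side of each reaction is one bicyclic molecule. Its bridgehead carbons, C2 and C10, are joined by three bridges: C1-C8, drawn double with a cyano group on each carbon; C4-C5, drawn double; and C6-C11, drawn single. The right-hand side is two separate molecules: ethene, made of C6 and C11, and an arene whose six-membered ring runs C8, C1, C2, C5, C4, C10.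

Two bonds are gone in both reactions: C2-C6 and C10-C11. No new bond joins atoms that were unbonded on the left. C11-C6 rises to a double bond. C2-C1, C2-C5, C8-C10 and C10-C4, drawn single on the left, and C1-C8 and C4-C5, drawn double there, are the six ring bonds of the arene on the right.

On the left, the changed group stands on C5, one end of the C4-C5 double bond. C5 is directly bonded to C2, an end of the broken C2-C6, and lies two bonds from C10, an end of the broken C10-C11. On the right, the group stands on the ring carbon C5, between C2 and C4.

Either member's reaction energy is a difference between the separate, relaxed molecules of the two sides: right-hand side less left-hand side; the four reaction energies are electronic energies, computed for the gas phase; lower means further towards the negative; at 1.0 kcal/mol or less apart, two reaction energies are too close to call; the structures of reactants and products were optimised once, at B3LYP-D3(BJ)/def2-SVP, and both levels use them.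

The phenyl member has a reaction energy of 4.3 kcal/mol at B3LYP-D3(BJ)/def2-SVP, the trifluoromethyl member one of 6.8 kcal/mol: the phenyl member is lower in reaction energy by 2.5 kcal/mol.

At B3LYP-D3(BJ)/def2-TZVP the reaction energy of the phenyl member is -1.9 kcal/mol and that of the trifluoromethyl member 0.5 kcal/mol; the phenyl member's reaction energy is the lower of the two, by 2.4 kcal/mol.

Subtracting the phenyl member's reaction energy from the trifluoromethyl member's gives the energy of a formal exchange: the trifluoromethyl member's reaction forwards, the phenyl member's backwards.

The phenyl member's reaction energy shifts by -6.2 kcal/mol between B3LYP-D3(BJ)/def2-SVP and B3LYP-D3(BJ)/def2-TZVP; the trifluoromethyl member's shifts by -6.3 kcal/mol; that takes the difference from +2.5 kcal/mol to +2.4 kcal/mol: a change of 0.1 kcal/mol.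

For this class the count runs over 86 pairs, which draw on 83 reactions: a pair's difference changes by a median of 0.3 kcal/mol, against 6.2 kcal/mol for a reaction energy alone, both as sizes; in eight pairs out of ten the change is 1.0 kcal/mol or less; a lower member can be named at B3LYP-D3(BJ)/def2-SVP in 40 pairs: at B3LYP-D3(BJ)/def2-TZVP the same member is lower in 31, the other in none, and the call is too close in 9; this pair was itself counted.

If the pair is a new one of this class, take the difference as it stands at B3LYP-D3(BJ)/def2-SVP and use that value at B3LYP-D3(BJ)/def2-TZVP: eight pairs out of ten stay within 1.0 kcal/mol; in 31 of the 40 ranked pairs the lower member stays the same; single reaction energies are shifted at least twice as much, 6.2 kcal/mol against 0.3 kcal/mol in the median; whether either level is right in itself, these counts do not say.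

This pair: a change of 0.1 kcal/mol in the difference, within the 1.0 kcal/mol that covers eight pairs in ten; and the phenyl member keeps the lower reaction energy from B3LYP-D3(BJ)/def2-SVP to B3LYP-D3(BJ)/def2-TZVP.

How often such an estimate holds was counted on some computed cases of the class; for further cases it may hold less often.

The reaction energies are better taken from ωB97M-V/def2-TZVP, which on the same geometries gives +6.6 kcal/mol for the phenyl member and +9.2 kcal/mol for the trifluoromethyl member. In electronic energy the step for the phenyl member is therefore uphill, not downhill.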